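`C[S@@:6](=O)[O:4][CH2:2][C:9](Oc1ccccc1)=[CH2:3]`

I have to make C3-S6 and I have to break C2-O4. Those are the bonds drawn as formed and broken, and I start from the structures. The reaction as drawn is `C[S@@:6](=O)[O:4][CH2:2][C:9](Oc1ccccc1)=[CH2:3]>>C[S@:6](=O)([CH2:3][C:9](Oc1ccccc1)=[CH2:2])=[O:4]`. As drawn, from left to right, this step is a [2,3] rearrangement of an allyl sulfinate to an allyl sulfone.

I read the left side atom by atom. C2 carries O4. O4 carries S6. S6 also holds a methyl group and one doubly bonded oxygen. C2 is joined to C9, C9 holds the phenoxy group, and C9 is double-bonded to C3. Now the right side. S6 is bonded to C3 and holds its methyl group and two doubly bonded oxygens, one of them O4. C3 is joined to C9, C9 still holds the phenoxy group, and C9 is double-bonded to C2. So C9-C2 rises to a double bond and C3-C9 drops to a single bond. O4-S6 rises to a double bond as well. The atoms in play are C2, C3, C9, O4 and S6. The phenoxy group and the methyl group stay where they are.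

Good. I commit to the path now and walk it from the reactant end. The level is B3LYP-D3(BJ)/def2-SVP in the gas phase and the energies are given in electronic energy, unless something else is named; a barrier is counted from the minimum at the reactant end of the path. Bond orders are Wiberg bond orders in the IAO basis and charges are IAO charges.

I take the two drawn bonds, C3-S6 and C2-O4, as my gauges. 23% of the way along the stretch of the path in which the bonds change the electronic energy at B3LYP-D3(BJ)/def2-SVP in the gas phase lies 34.7 kcal/mol above the minimum at the reactant end of the path; C3-S6 measures 2.66 Å (bond order 0.11), C2-O4 measures 1.93 Å (0.54).

Where does the transition state lie? 34% of the stretch of the path in which the bonds change lies before the transition state. How high does it stand? The computed profile has a barrier above the minimum at the reactant end of the path, in electronic energy at B3LYP-D3(BJ)/def2-SVP in the gas phase that comes to 36.6 kcal/mol. Beside it stands a barrier above the minimum at the reactant end of the path, in electronic energy at ωB97M-V/def2-TZVP//B3LYP-D3(BJ)/def2-SVP in the gas phase that comes to 39.7 kcal/mol. How far have C3-S6 and C2-O4 come there, on average? At the transition state the two forming and breaking bonds stand, on average, at 45% of their change in bond order; under 40% counts as early and over 60% as late, so it is central; the per cent of the stretch measures something else, the place on the way. Which of the two has come further at that point? C2-O4 is further along than C3-S6 at the transition state.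

Now the sequence over the whole path. Do C3-S6 and C2-O4 change together or one after the other? Along the path C2-O4 changes before C3-S6. At what point along the stretch does each one reach the middle of its change? C2-O4 has made half of its change by 26% of the stretch of the path in which the bonds change, and C3-S6 has made half of its change by 57% of that stretch. Along the path the bonds change in one stage.

Now a point beyond the transition state. I read C3-S6 and C2-O4 again, the same two gauges. 98% of the way along the stretch of the path in which the bonds change the electronic energy at B3LYP-D3(BJ)/def2-SVP in the gas phase lies 12.6 kcal/mol above the minimum at the reactant end of the path; C3-S6 measures 1.97 Å (bond order 0.67), C2-O4 measures 2.74 Å (0.02). The path goes on beyond the point at 98% of that stretch: the energy there is still 12.9 kcal/mol above the minimum at the product end of the path. The calculation gives a -0.3 kcal/mol reaction energy between the minima at the two ends of the path, in electronic energy at B3LYP-D3(BJ)/def2-SVP in the gas phase. The def2-SVP basis is too small for the bonds of oxidised sulfur. This step's reaction energy is better taken from ωB97M-V/def2-TZVP, which on the same geometries gives -14.1 kcal/mol.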